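Student: Here is the step, `O=C1C[C@H]2[C@H]3[C@H]([C@@]2(CCCC3(C)C)COC(=O)C)[C:3]1=[CH2:1].C[CH:4]C>>C1(C)(CCC[C@@]2(COC(=O)C)[C@H]3[C@@H]1[C@@H]2CC([C:3]3[CH2:1][CH:4](C)C)=O)C`, so what does its transition state look like, and what does it cost?

Tutor: How far apart are C1 and C4 at the saddle point, and how high is the barrier there? Let us read the drawing before we touch any number. On the left, C1 is a methylene carbon with two hydrogens, joined by a double bond to C3. C3 has two further neighbours: a ring carbon that carries one hydrogen, and the carbon of a carbonyl group. C4 is the radical carbon of the isopropyl radical, and it bears one hydrogen and two methyl groups. On the right, C1-C4 is a new bond and C1-C3 falls to a single bond. C3 is the radical carbon in the product, beside the carbonyl group. One bond forms and none breaks.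

The drawing shows an addition of a carbon radical at the unsubstituted end of an alkene that bears a carbonyl group.

So two questions are open. How long is the new bond at the saddle point? And how much has the double bond stretched there? Take the substrate as the reference picture: it shows a C1-C3 separation of 1.33 Å at the path's start. The transition state has a C1-C4 length of 2.37 Å in the transition structure and C1-C3 measuring 1.35 Å at the saddle. Set beside these, the product has C1-C4 of length 1.55 Å at the end of the path and C1-C3 measuring 1.49 Å at the end of the path.

Now for the cost of reaching that geometry. For the energies, values are gas-phase free energy (Grimme's treatment of low modes, 298 K, 1 atm), counted from the complex of the two partners. The origin of the energies and structures is OrbMol v2 (a neural network potential). For this step the calculation gives a barrier of 5.6 kcal/mol. Just one starting conformer and arrangement of the partners was followed.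

And where does the step finish? It comes out with a -26.2 kcal/mol reaction energy, from one end of the path to the other. The potential was fitted to ωB97M-V with def2-TZVPD.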